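`C[SiH:8](C)[O:3]/[CH:6]=[CH:5]\[CH:4]=[N:7]\c1ccccc1Cl`

What does it take to make N7-Si8 and to break O3-Si8 in `C[SiH:8](C)[O:3]/[CH:6]=[CH:5]\[CH:4]=[N:7]\c1ccccc1Cl>>C[SiH:8](C)[N:7](c1ccccc1Cl)/[CH:4]=[CH:5]\[CH:6]=[O:3]`? The step drawn here, read from left to right, is a 1,5-shift of a silyl group from oxygen to nitrogen.

What is the reactant? It is one neutral molecule built on an open chain of five atoms: O3, C6, C5, C4 and N7. Silicon stands at the oxygen end. Si8 carries two methyl groups and one hydrogen, and its fourth bond goes to O3. O3 is bonded to C6, and C6 is double-bonded to C5, with O3 and C4 cis across that double bond. C5 is singly bonded to C4, and C4 is double-bonded to N7, the nitrogen of an imine. N7 carries a phenyl ring with a chlorine atom on the ring carbon next to the one bonded to N7. C4, C5 and C6 each bear one hydrogen.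

Which bonds to silicon change? N7-Si8 forms and O3-Si8 breaks. The bonds from Si8 to the two methyl groups and to its hydrogen stay as drawn.

What happens along the chain? Four of its bonds change order. C5-C6 drops to a single bond, and C4-C5 rises to a double bond. N7-C4 drops to a single bond, and C6-O3 rises to a double bond.

What is new in the product? C6 and O3 now form an aldehyde group, and O3 bears no silicon. N7 now bears Si8, C4 and the chlorinated phenyl ring. N7 and C6 stand cis across the new double bond between C4 and C5. Neither side of the reaction carries a formal charge.

In this class one molecule passes through the saddle point; level, geometries and harmonic frequencies: B3LYP-D3(BJ)/def2-SVP, gas phase; both barriers count from the reactant at its lowest located minimum. Zero-point energy is what a molecule's vibrations keep at absolute zero; a barrier takes in its change from starting point to saddle point. 5.9 kcal/mol in electronic energy, 6.2 kcal/mol with zero-point energy: a correction of +0.3 kcal/mol. Over 46 counted reactions of the class: a median of +0.5 kcal/mol, +0.3 kcal/mol to +0.9 kcal/mol for four in five. A margin of 0.4 kcal/mol around the electronic barrier plus 0.5 kcal/mol took in at least four in five of these reactions: keep it for a further reaction. Here: 6.4 kcal/mol by the sum, 6.2 kcal/mol by the calculation: 0.2 kcal/mol apart, inside the margin.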